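Start with what the drawing puts on the reacting atoms: `C/[CH:10]=[CH:9]/C.C[C:1](=[O:8])[O:3][OH:5]>>C[C@@H:10]1[C@@H:9](C)[O:5]1.C[C:1]([OH:8])=[O:3]`. C10 and C9 each carry one methyl group and one hydrogen, and the two methyl groups stand trans across the double bond. C1 carries a methyl group as well; it is the carbonyl carbon, doubly bonded to O8 and singly bonded to O3. As drawn, from left to right, this step is an epoxidation of an alkene by a peracid (the Prilezhaev reaction).

What are the two molecules? The first is a four-carbon alkene, symmetrical as drawn: each end of the double bond bears the same pair of groups. The second is the peracid. Its reacting chain runs from C1 through O3 and O5 to H5, which gives a peroxide link, O5-O3, with a hydrogen on its outer oxygen. O8 is the carbonyl oxygen on C1.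

Which atom does the alkene receive? It receives O5, the oxygen that carries H5. C10-O5 forms and C9-O5 forms, and O5 then bears both alkene carbons. What does O5 give up? The O5-O3 bond breaks and the O5-H5 bond breaks. Where does H5 go? It goes to the carbonyl oxygen: H5-O8 forms. That makes three bonds formed and two broken, all in the same step as the reaction is drawn.

Three bonds change order as well. C10-C9 drops to a single bond. C1-O8 drops to a single bond. O3-C1 rises to a double bond.

And what stands on the right? You have a three-membered ring of C10, C9 and O5, the epoxide, and each ring carbon keeps its methyl group and its hydrogen. Beside it stands the carboxylic acid, with O3 as its carbonyl oxygen and O8 as its hydroxyl oxygen.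

B3LYP-D3(BJ)/def2-SVP for energies, geometries and harmonic frequencies alike, ideal gases at 298.15 K and 1 atm each; in this class two molecules meet at the saddle point, and barriers count from the separated molecules. Added here are the changes in zero-point energy and thermal enthalpy and the entropy term, which is minus the temperature times the change in entropy. This reaction's barrier: 10.5 kcal/mol in electronic energy, 20.7 kcal/mol in free energy; the correction is +10.2 kcal/mol. By itself the entropy term is +10.3 kcal/mol: two molecules that moved freely are one unit at the saddle point, and that motion is now vibration. 177 reactions of the class are counted: their median correction is +10.8 kcal/mol, and four of five run from +10.2 kcal/mol to +11.8 kcal/mol; here it lies at the lower end of that range. Among these reactions a correction of +10.8 kcal/mol brought the electronic barrier to the one in free energy, within a margin of 1.0 kcal/mol, in at least four cases in five. Here: 21.3 kcal/mol by the sum, 20.7 kcal/mol by the calculation: 0.6 kcal/mol apart, inside the margin.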